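Let us put the step on the board and read it slowly: `O=c1o[cH:2][cH:3][cH:4][cH:5]1.c1csc([CH:7]=[CH2:9])n1>>O=C1O[C@@H:2]2[CH:3]=[CH:4][C@H:5]1[C@@H:7](c1nccs1)[CH2:9]2`.

On seeing these structures, the first thought would be that the two new bonds need not form to the same extent. As drawn, from left to right, this step is a Diels-Alder reaction of a 2-pyrone with an alkene. Partner A is `O=c1[cH:5][cH:4][cH:3][cH:2]o1`, which bears C2, C3, C4 and C5, and partner B is `[CH2:9]=[CH:7]c1nccs1`, which bears C7 and C9.

We read the drawing before anything else. Two bonds form, C5-C7 and C2-C9, and a new six-membered carbocycle closes across the old ring. C2 sits next to the ring oxygen and C5 next to the carbonyl carbon. C7 carries the thiazole ring, and C9 is the methylene end of the vinyl group. In the product C4-C3 rises to a double bond, C5-C4 drops to a single bond, C3-C2 drops to a single bond and C7-C9 drops to a single bond.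

Now we follow somebody who had only these structures to go on. The forecaster reasoned that conjugation with the thiazolyl group should delocalize charge at C7. That would leave the bond to the unsubstituted end C9 the more advanced one. It also thought that a large orbital coefficient at C2 should pair well with a large one at the terminal carbon C9. C2-C9 should then be the short distance at the saddle point, and C5-C7 should be the long one.

The forecaster argued that the lactone ring should give up some delocalization energy on cycloaddition. It also judged that the thiazole should polarize only weakly. A barrier above that of an activated dienophile with a simple diene was expected. The forecaster concluded that partial bonds of this extent and a ring forced out of planarity should put the transition state at the centre of the path.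

Those are the expectations on the board, and we turn to the calculation. It locates a saddle point with a single imaginary frequency of 542i cm-1. The path runs in one stage.

We start with the bond at the oxygen end, where the optimised structure has a C2-C9 distance of 1.96 Å at the transition state. The forecast of 2.10 Å for C2-C9 came out 0.14 Å too long, which counts as a hit.

Across the ring we find a C5-C7 distance of 2.56 Å. The forecast of 2.45 Å for C5-C7 came out 0.11 Å too short, which counts as a hit.

The path closes with a C2-C9 distance of 1.54 Å at the product end of the path and a C5-C7 distance of 1.58 Å.

How far have the bonds come at the saddle point? Bond orders are Wiberg bond orders in the IAO basis and charges are IAO charges, at B3LYP-D3(BJ)/def2-SVP. The forming bonds show a C2-C9 bond order of 0.51 at the transition state and a C5-C7 bond order of 0.23. Inside partner A we read a C4-C3 bond order of 1.46, a C5-C4 bond order of 1.42 and a C3-C2 bond order of 1.29. Inside partner B stands a C7-C9 bond order of 1.39.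

C2-C9 stands at 52% of its change in bond order, and C5-C7 stands at 24% of its change in bond order. Of the stretching of the two forming bonds in the imaginary mode, C2-C9 makes up 87%. Along the path C2-C9 changes before C5-C7. The two forming bonds have made 38% of their change in bond order on average at the transition state. The blind forecast that the transition state would be central does not hold: the saddle point is early.

Now for the climb itself. What follows is electronic energy at ωB97M-V/def2-TZVP on geometries from B3LYP-D3(BJ)/def2-SVP in the gas phase, with each barrier counted from the separated molecules, wherever nothing else is named.

We look at the frontier orbitals of the two partners. Partner A has the HOMO of partner A at -6.7 eV at B3LYP-D3(BJ)/def2-SVP and the LUMO of partner A at -1.9 eV at B3LYP-D3(BJ)/def2-SVP. Partner B has the HOMO of partner B at -6.4 eV at B3LYP-D3(BJ)/def2-SVP and the LUMO of partner B at -1.6 eV at B3LYP-D3(BJ)/def2-SVP. The gap from the HOMO of partner B to the LUMO of partner A at B3LYP-D3(BJ)/def2-SVP, 4.5 eV, is smaller than the gap from the HOMO of partner A to the LUMO of partner B at B3LYP-D3(BJ)/def2-SVP, 5.1 eV.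

Next we pull the saddle point apart into its two pieces of molecule. The electronic distortion energy of partner A at B3LYP-D3(BJ)/def2-SVP in the gas phase, 21.3 kcal/mol, is larger than that of partner B, 10.7 kcal/mol. The 21.3 kcal/mol of electronic energy to distort partner A, the 10.7 kcal/mol of electronic energy to distort partner B and the electronic interaction energy of -20.3 kcal/mol between them add up to the barrier of 11.7 kcal/mol in electronic energy above the separated molecules at B3LYP-D3(BJ)/def2-SVP in the gas phase.

We also try a continuum around the molecules. Going from the gas phase to the SMD (solvation model based on density) continuum model of acetonitrile at B3LYP-D3(BJ)/def2-SVP, in electronic energy, moves the barrier, counted from the separated molecules, by 0.2 kcal/mol: the two values count as about the same. Going from the gas phase to the SMD (solvation model based on density) continuum model of toluene at B3LYP-D3(BJ)/def2-SVP, in electronic energy, moves the barrier, counted from the separated molecules, by 0.1 kcal/mol: the two values count as about the same.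

Across the whole step the calculation reaches a reaction energy that comes to -29.8 kcal/mol in electronic energy between the separate, relaxed molecules of the two sides at ωB97M-V/def2-TZVP//B3LYP-D3(BJ)/def2-SVP in the gas phase.

That leaves the height of the barrier, which we write down level by level. On the geometries optimised at B3LYP-D3(BJ)/def2-SVP, the saddle point's and those of the minima on both sides, the barrier in electronic energy above the separated molecules in the gas phase comes to 11.7 kcal/mol at B3LYP-D3(BJ)/def2-SVP, 22.1 kcal/mol at B3LYP/6-31G(d), 8.9 kcal/mol at PBE0-D3(BJ)/def2-SVP, 18.8 kcal/mol at ωB97X-D/def2-TZVP and 17.1 kcal/mol at ωB97M-V/def2-TZVP. The blind forecast of 25.0 kcal/mol for the barrier in electronic energy above the separated molecules at ωB97M-V/def2-TZVP//B3LYP-D3(BJ)/def2-SVP in the gas phase came out 7.9 kcal/mol too high.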